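Trust the drawing and nothing else yet: `C/[N+:8]([CH2-:3])=[CH:1]/[C:4](C)=O.CC[C:2]#[CH:5]>>CC[C:2]1=[CH:5][C@@H:1]([C:4](C)=O)[N:8](C)[CH2:3]1`. Take the ylide, `[CH2-:3]/[N+:8](C)=[CH:1]\[C:4](C)=O`, atom by atom. C1 bears one hydrogen and the acetyl group, whose carbonyl carbon is C4, and it is double-bonded to N8. N8 bears the formal positive charge and a methyl group. C3 is a methylene end bonded to N8, and it bears the formal negative charge. So the two ends of the ylide, C1 and C3, flank N8, and they differ: one end has an acetyl group and the other has two hydrogens. Now the alkyne, `[CH:5]#[C:2]CC`. C5 is its terminal carbon, with one hydrogen on it. C2 bears the ethyl group. In the product, `CC[C:2]1=[CH:5][C@@H:1]([C:4](C)=O)[N:8](C)[CH2:3]1`, C1 is joined to C5 and C3 is joined to C2, so a ring closes through N8. The ring drawn in the product has five members, one of them nitrogen. The acetyl group stays on C1, the ethyl group stays on C2, and the methyl group stays on N8. C5-C2 is drawn triple on the left and double on the right, and C1-N8 is drawn double on the left and single on the right.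

As drawn, from left to right, this step is a 1,3-dipolar cycloaddition of an azomethine ylide to an alkyne.

Two new bonds are drawn, C1-C5 and C3-C2. Distances and energies lie outside the drawing. Throughout, energies are given in electronic energy at B3LYP-D3(BJ)/def2-SVP in the gas phase, unless something else is named, and a barrier is counted from the complex of the two partners. Bond orders are Wiberg bond orders in the IAO basis.

How far apart do C1 and C5 stand at the opening of the stretch, and C3 and C2? Once 3% of the stretch of the path in which the bonds change lies behind, the electronic energy at B3LYP-D3(BJ)/def2-SVP in the gas phase has come to 8.2 kcal/mol above the complex of the two partners; C1-C5 measures 2.79 Å (bond order 0.05), C3-C2 measures 2.74 Å (0.06).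

Where on that path is the transition state? The transition state lies at 33% of the stretch of the path in which the bonds change.

How high is it? The calculation puts it at a barrier of 12.9 kcal/mol at B3LYP-D3(BJ)/def2-SVP in the gas phase, in electronic energy, above the complex of the two partners. Beside that stands a barrier of 14.3 kcal/mol at ωB97M-V/def2-TZVP//B3LYP-D3(BJ)/def2-SVP in the gas phase, in electronic energy, above the complex of the two partners.

Early or late, then, by the bonds themselves? Judged by how far the bond changes have come at the transition state, 24% on average (under 40% early, over 60% late), the transition state is early; the per cent of the stretch says where it lies on the way, which is another measure. The path has a single stage.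

What do C1 and C5, and C3 and C2, show on the far side of that transition state? Once 49% of the stretch of the path in which the bonds change lies behind, the electronic energy at B3LYP-D3(BJ)/def2-SVP in the gas phase has come to 8.5 kcal/mol above the complex of the two partners; C1-C5 measures 2.33 Å (bond order 0.40), C3-C2 measures 2.03 Å (0.56).

From the point at 49% of that stretch the energy has 65.4 kcal/mol yet to fall to the minimum at the product end of the path. The step comes out with a reaction energy of -56.9 kcal/mol at B3LYP-D3(BJ)/def2-SVP in the gas phase, in electronic energy, between the minima at the two ends of the path.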